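Two bonds have to be made in `CC[N+:2](=[CH2:3])[O-:7].N#CC[CH:8]=[CH2:6]>>CC[N:2]1[CH2:3][C@@H:8](CC#N)[CH2:6][O:7]1`: C3-C8 and O7-C6. The step drawn here, read from left to right, is a 1,3-dipolar cycloaddition of a nitrone to an alkene. On the left stands the nitrone `[CH2:3]=[N+:2]([O-:7])CC`, in which N2 carries an ethyl group and a formal positive charge, O7 carries a formal negative charge, and C3 is a methylene end double-bonded to N2. Its partner `[CH2:6]=[CH:8]CC#N` is a terminal alkene: C6 is the methylene end, and C8 carries one hydrogen and a cyanomethyl group. On the right stands `CC[N:2]1[CH2:3][C@@H:8](CC#N)[CH2:6][O:7]1`, a neutral saturated five-membered ring made up of N2, C3, C8, C6 and O7. C3-C8 forms between the carbon end of the nitrone and the substituted alkene carbon. O7-C6 forms between the nitrone oxygen and the methylene end of the alkene. C3-N2 drops to a single bond, and C8-C6 drops to a single bond. Both formal charges are gone on the product side. Nothing is split off: the product holds every atom of both reactants. C3 and C6 are ring methylene groups, and C8 is drawn as a stereocentre bearing the cyanomethyl group. By reaction energy is meant the difference between the separate, relaxed molecules of the two sides; the energies are electronic, in the gas phase; the geometries come from B3LYP-D3(BJ)/def2-SVP and stay the same at both levels. At B3LYP-D3(BJ)/def2-SVP this step's reaction energy is -30.4 kcal/mol; at ωB97M-V/def2-TZVP it is -33.7 kcal/mol: the reaction energy shifts by -3.3 kcal/mol. For this class (482 counted steps), shifts run from -6.0 kcal/mol to -2.4 kcal/mol in eight cases of ten, with a median of -3.8 kcal/mol; among those counted, this step lies inside that span. For a further step of this class, take 3.8 kcal/mol off the value at B3LYP-D3(BJ)/def2-SVP, and the result estimates its reaction energy at ωB97M-V/def2-TZVP; the margin is 2.2 kcal/mol (how far the span above reaches from its median); such a margin covers the move from one level to the other and says nothing of the error left at the second. Applied to this step, the rule turns -30.4 kcal/mol into -34.2 kcal/mol (less 3.8 kcal/mol), against -33.7 kcal/mol at ωB97M-V/def2-TZVP; 0.5 kcal/mol apart, inside the margin.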